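`[H]/N=[C:2](/CC)[CH:5](C)[C-:3]=[NH2+:7]`

The bond to be made is C2-C3 and the bond to be broken is C2-C5, in the reaction drawn as `[H]/N=[C:2](/CC)[CH:5](C)[C-:3]=[NH2+:7]>>[H]/N=[C:2](CC)\[C:3]([NH2:7])=[CH:5]/C`. A class here gathers steps in which the same bonds change; in this step a carbon-carbon bond forms, a carbon-carbon bond breaks, a carbon-carbon single bond becomes a double bond and a carbon-nitrogen double bond becomes a single bond; its fellow members are steps that start from one molecule, from a public data set, recomputed here. The sorting looks at the changing bonds and at which of them share an atom, at nothing beyond in the molecule; the members hold up to 10 non-hydrogen atoms.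

The reactant is an open chain with two opposite formal charges on neighbouring atoms: C3 carries the negative charge, and N7, doubly bonded to it, carries the positive one. C3 has only two neighbours, C5 and N7, and bears no hydrogen. N7 bears two hydrogens. C5 is a saturated carbon with one hydrogen and a methyl group, and it links C3 to C2. C2 is an imine carbon: it is doubly bonded to a nitrogen that bears one hydrogen, and it also bears an ethyl group. C2 passes from C5 to C3. In the same step C3-C5 rises to a double bond and C3-N7 drops to a single bond. At the saddle point C2, C3 and C5 form a ring of three atoms, with N7 outside it. The product is neutral: C3 now bears the imine carbon C2 and an amino group, and C5, with its hydrogen and methyl group, is the other end of a carbon-carbon double bond.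

Geometries from B3LYP-D3(BJ)/def2-SVP; on them electronic energies in the gas phase, barriers from the minimum at the reactant end of the path. +2.1 kcal/mol: by so much this step's barrier moves from M06-2X/def2-TZVP, 30.0 kcal/mol, to ωB97M-V/def2-TZVP, 32.1 kcal/mol. That move has a median of +2.1 kcal/mol in its class (137 steps computed alike) and runs from +1.2 kcal/mol to +2.8 kcal/mol in eight of ten: this step lies inside that span. For a next step computed alike expect the barrier at ωB97M-V/def2-TZVP within 0.9 kcal/mol of its barrier at M06-2X/def2-TZVP plus the class's median: of the steps counted, eight of ten or more bear that out. Two distances for this step: 2.1 kcal/mol between its barriers at M06-2X/def2-TZVP and at ωB97M-V/def2-TZVP as they stand, 0.0 kcal/mol once the median is added (32.1 kcal/mol): the latter is within the allowance. This step belongs to the 137 steps counted.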